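I start with the chain as it is drawn: `C/[C:7](N)=[CH:1]/C[N:9]=[C:4]=O`. One end is a double bond, C7-C1. C7 bears a methyl group and an amino group. C1 bears one hydrogen and is joined to a methylene carbon. That methylene carbon leads to N9, and N9 is double-bonded to C4, which in turn is double-bonded to oxygen. So I have one molecule with two reacting double bonds, held apart by one saturated carbon.

Now the product: `C[C@@:7]1(N)[C:4](=O)[N:9]2C[C@@H:1]21`. I trace the ring atoms. C7 is bonded to C4, C4 to N9, N9 to C1, C1 back to C7. That is a four-membered ring. N9, the methylene carbon and C1 make a three-membered ring beside it, and the two rings are fused along the bond between C1 and N9.

Which bonds had to change? C7-C4 forms. C1-N9 forms. C7-C1 drops to a single bond. N9-C4 drops to a single bond. The oxygen stays double-bonded to C4. Two new bonds, one step, and the reacting atoms form a ring of four at the transition state.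

How high is the climb? I fix my conventions before I take an energy: the level is ωB97M-V/def2-TZVP//B3LYP-D3(BJ)/def2-SVP in the gas phase and the energies are given in electronic energy, unless something else is named; a barrier is counted from the minimum at the reactant end of the path. For this reaction the calculation finds a barrier of 59.5 kcal/mol in electronic energy above the minimum at the reactant end of the path at ωB97M-V/def2-TZVP//B3LYP-D3(BJ)/def2-SVP in the gas phase. The other end of the path comes out with a reaction energy of 33.1 kcal/mol in electronic energy between the minima at the two ends of the path at ωB97M-V/def2-TZVP//B3LYP-D3(BJ)/def2-SVP in the gas phase.

What could I have said with nothing but related reactions in hand? I need to know what counts as related.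

The members of the class share this much: C7-C4 and C1-N9 form, and C7-C1 and N9-C4 change their bond order, from one reactant molecule, in the RGD1 data set, computed anew at B3LYP-D3(BJ)/def2-SVP. Nothing else is shared by rule. The numbers of the class are counted over the 37 reactions of this class from the RGD1 data set that we have computed anew, each with a path of our own that joins its two ends.

The anchor is a median barrier of the class of 75.4 kcal/mol in electronic energy above the minimum at the reactant end of the path. Beside it stands a median reaction energy of the class of 43.3 kcal/mol in electronic energy. These are medians, and I keep them apart from the values calculated for my own chain. How did the card do for my chain? Here the class card's estimate of 75.4 kcal/mol for the barrier in electronic energy above the minimum at the reactant end of the path at ωB97M-V/def2-TZVP//B3LYP-D3(BJ)/def2-SVP in the gas phase, made without this reaction, came out 15.9 kcal/mol too high. How well does such an estimate do across the set? The test yields a mean absolute error of 14.7 kcal/mol for the card's own estimate of the barrier in electronic energy (the median of the other members), each member left out in turn. In the same test, for 11% of the members the left-out estimate lies within two kcal/mol of the calculated barrier.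

I move on to the geometry of the saddle point. The set has a median C7-C4 length of 1.68 Å at the transition states of the class and a median C1-N9 length of 2.06 Å. For the carbon-carbon bond, the class card's estimate of 1.66 Å for C7-C4 at the transition state, made without this reaction, came out 0.10 Å too short. For the carbon-nitrogen bond, the class card's estimate of 2.07 Å for C1-N9 at the transition state, made without this reaction, came out 0.02 Å too long. The optimised saddle point itself has C7-C4 at 1.76 Å and C1-N9 at 2.05 Å at the transition state.

Which of the two new bonds has come further there? One convention is needed: by bond order is meant the Wiberg bond order in the IAO basis, at B3LYP-D3(BJ)/def2-SVP. By that count, C7-C4 is further along than C1-N9 at the transition state.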